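Two bonds to make in `[CH:9]#[N+:4][O-:6].Cc1cccc([C:3](C)=[O:8])c1>>Cc1cccc([C@@:3]2(C)[O:6][N:4]=[CH:9][O:8]2)c1`: C9-O8 and O6-C3. On top of those, C9-N4 drops to a double bond and O8-C3 drops to a single bond. N4 and O6 stay joined on both sides of the arrow. On the left, N4 carries a formal plus and O6 a formal minus; on the right, both are neutral. C9 holds on to its one hydrogen. C3 keeps its methyl group and the benzene ring, which has a methyl group of its own meta to C3. Reading the drawing around the new connections, C3 is bonded to O6, O6 to N4, N4 to C9, C9 to O8 and O8 back to C3, so the product holds a ring of five atoms.

As drawn, from left to right, this step is a 1,3-dipolar cycloaddition of a nitrile oxide to a carbonyl group.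

The geometries come from B3LYP-D3(BJ)/def2-SVP in the gas phase: the saddle point and the minima on both sides were optimised there, and every other level here is a single point on those structures. At the saddle point the reacting atoms form a ring of five atoms. Open questions for this one saddle point: how high is the barrier, and how far does that number differ from level to level?

For reference, what follows is electronic energy at B3LYP-D3(BJ)/def2-SVP in the gas phase, with each barrier counted from the separated molecules, wherever nothing else is named. The starting number is a barrier of 14.2 kcal/mol at B3LYP-D3(BJ)/def2-SVP in the gas phase, in electronic energy, above the separated molecules.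

Now the other levels, one at a time. With the dispersion term switched off, the saddle point comes out at a barrier of 19.5 kcal/mol at B3LYP/def2-SVP//B3LYP-D3(BJ)/def2-SVP in the gas phase, in electronic energy, above the separated molecules. With that term back on, the next single point brings a barrier of 16.2 kcal/mol at B3LYP-D3(BJ)/def2-TZVP//B3LYP-D3(BJ)/def2-SVP in the gas phase, in electronic energy, above the separated molecules. A change of both functional and basis set gives a barrier of 16.9 kcal/mol at M06-2X/6-31G(d)//B3LYP-D3(BJ)/def2-SVP in the gas phase, in electronic energy, above the separated molecules. The last single point gives a barrier of 17.1 kcal/mol at ωB97M-V/def2-TZVP//B3LYP-D3(BJ)/def2-SVP in the gas phase, in electronic energy, above the separated molecules.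

Then the other end of the path, the ring product against the two starting molecules. The starting number here is a reaction energy of -27.9 kcal/mol at B3LYP-D3(BJ)/def2-SVP in the gas phase, in electronic energy, between the separate, relaxed molecules of the two sides. Switching the dispersion term off gives a reaction energy of -23.1 kcal/mol at B3LYP/def2-SVP//B3LYP-D3(BJ)/def2-SVP in the gas phase, in electronic energy, between the separate, relaxed molecules of the two sides. Next in the same order comes a reaction energy of -24.7 kcal/mol at B3LYP-D3(BJ)/def2-TZVP//B3LYP-D3(BJ)/def2-SVP in the gas phase, in electronic energy, between the separate, relaxed molecules of the two sides. After that I have a reaction energy of -40.2 kcal/mol at M06-2X/6-31G(d)//B3LYP-D3(BJ)/def2-SVP in the gas phase, in electronic energy, between the separate, relaxed molecules of the two sides. The last entry is a reaction energy of -35.8 kcal/mol at ωB97M-V/def2-TZVP//B3LYP-D3(BJ)/def2-SVP in the gas phase, in electronic energy, between the separate, relaxed molecules of the two sides.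

Back to the barrier, and to the gaps in plain figures. How large is each one? For the dispersion term on its own, at B3LYP-D3(BJ)/def2-SVP, in electronic energy, the D3(BJ) dispersion term lowers the barrier, counted from the separated molecules, by 5.3 kcal/mol. Now each remaining level in turn. Set against B3LYP-D3(BJ)/def2-SVP, B3LYP-D3(BJ)/def2-TZVP//B3LYP-D3(BJ)/def2-SVP raises the barrier, counted from the separated molecules, by 2.0 kcal/mol; both barriers are in electronic energy in the gas phase. Set against B3LYP-D3(BJ)/def2-SVP, M06-2X/6-31G(d)//B3LYP-D3(BJ)/def2-SVP raises the barrier, counted from the separated molecules, by 2.7 kcal/mol; both barriers are in electronic energy in the gas phase. Set against B3LYP-D3(BJ)/def2-SVP, ωB97M-V/def2-TZVP//B3LYP-D3(BJ)/def2-SVP raises the barrier, counted from the separated molecules, by 2.9 kcal/mol; both barriers are in electronic energy in the gas phase.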